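Which end of the carbonyl group in `C1C[C:6](=[O:1])CCO1` bonds to which end of the dipole `FC(F)(F)[C:4]#[N+:2][S-:3]`? The dipole has a reacting chain of three atoms: C4 carries the trifluoromethyl group, N2 stands in the middle with a formal positive charge, and S3 closes the chain with a formal negative charge. C4-N2 is drawn as a triple bond. The other partner is a ketone, a six-membered ring with one ring oxygen, and its carbonyl group joins C6 to O1. The four methylene groups of that ring stay as drawn on both paths. C4 and S3 are the two ends of the dipole that can take up new bonds, and C6 and O1 are the two atoms of the ketone that can receive them, so two pairings exist.

In the carbon to dipole carbon path, drawn as `FC(F)(F)[C:4]#[N+:2][S-:3].C1C[C:6](=[O:1])CCO1>>FC(F)(F)[C:4]1=[N:2][S:3][O:1][C:6]12CCOCC2`, C4-C6 forms and S3-O1 forms. The carbon to dipole carbon path: this way round is one of two ways in which these two partners could add; calculation alone does not settle which way such partners take in an experiment. In the carbon to dipole sulfur path, drawn as `FC(F)(F)[C:4]#[N+:2][S-:3].C1C[C:6](=[O:1])CCO1>>FC(F)(F)[C:4]1=[N:2][S:3][C:6]2(CCOCC2)[O:1]1`, C4-O1 forms and S3-C6 forms. The products are `FC(F)(F)[C:4]1=[N:2][S:3][O:1][C:6]12CCOCC2` and `FC(F)(F)[C:4]1=[N:2][S:3][C:6]2(CCOCC2)[O:1]1`, in that order. Each product holds a five-membered ring, and the ketone's ring stays intact, sharing one spiro carbon with the new ring. In the first product the sulfur atom is bonded to nitrogen and oxygen; in the second it is bonded to nitrogen and carbon. In each product C4-N2 is drawn as a double bond, and the bond between C6 and O1 drops to a single bond.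

Three questions are open. How far have the forming bonds come at each transition state? How high is each barrier? Which of the two paths has the lower barrier, and how do the two transition states differ?

Bond orders are Wiberg bond orders in the IAO basis, at B3LYP-D3(BJ)/def2-SVP. Take the pairing of C4 with C6 and of S3 with O1. C4-C6 has made 42% of its change in bond order at the transition state of the carbon to dipole carbon path, and S3-O1 has made 29% of its change in bond order. Now take the other pairing, in which C6 and O1 exchange their partners. C4-O1 has made 31% of its change in bond order at the transition state of the carbon to dipole sulfur path, and S3-C6 has made 26% of its change in bond order.

Next come the heights of the two transition states. The level is ωB97M-V/def2-TZVP//B3LYP-D3(BJ)/def2-SVP in the gas phase and the energies are given in electronic energy, unless something else is named; a barrier is counted from the separated molecules. In the calculation, from the carbon to dipole carbon path to the carbon to dipole sulfur path the barrier in electronic energy above the separated molecules at ωB97M-V/def2-TZVP//B3LYP-D3(BJ)/def2-SVP in the gas phase goes down by 9.8 kcal/mol, from 16.1 kcal/mol to 6.3 kcal/mol. The carbon to dipole sulfur path is favoured over the carbon to dipole carbon path, of the paths computed.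

What sets the two transition states apart? One question is how far the forming bonds have come on average. The computed answer is that the mean share of their change in bond order that the two forming bonds have made at the transition state of the carbon to dipole sulfur path, 29%, is smaller than that at the transition state of the carbon to dipole carbon path, 36%. Another is how evenly the two forming bonds of each path have moved. The optimised structures show that the synchronicity at the transition state of the carbon to dipole carbon path, 0.82, is smaller than that at the transition state of the carbon to dipole sulfur path, 0.90. And where do the two saddle points lie between the starting molecules and the products? In the calculation, the transition state is early in both paths.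

The two five-membered rings can also be set side by side as end points of the paths. The calculation finds that the reaction energy in electronic energy between the separate, relaxed molecules of the two sides at ωB97M-V/def2-TZVP//B3LYP-D3(BJ)/def2-SVP in the gas phase on the carbon to dipole carbon path, -35.6 kcal/mol, is higher than that on the carbon to dipole sulfur path, -47.8 kcal/mol. The same two transition states can also be read with the method that produced their geometries. The barrier in electronic energy above the separated molecules at B3LYP-D3(BJ)/def2-SVP in the gas phase on the carbon to dipole carbon path, 12.2 kcal/mol, is higher than that on the carbon to dipole sulfur path, 3.8 kcal/mol.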